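What could the forecaster see? The drawn structures, the list of bonds that change, and the question. It could see no number of the calculation. I take the same view to begin with.

The reactant is `C=[N:2]/[N:1]=[C:9](/C)[C:4]#N`. I read it atom by atom. N2 carries a methylene group and is bonded to N1. N1 is double-bonded to C9. C9 carries a methyl group and the cyano carbon C4. The products are `C[C:9]#[N:1]` and `C=[N:2][C:4]#N`. I set the two sides next to each other. N2-C4 forms. C9-C4 breaks. N1-N2 breaks. In the product the cyano group sits on N2, and C9 with N1 makes up a nitrile. The four reacting atoms, N2, N1, C9 and C4, form a ring of four at the transition state. That much is plain reading.

Now the forecast. The forecaster pictured the lone pair on N2 reaching toward C4 while the two old bonds let go. It reasoned that a ring this tight should give poor orbital overlap. With two sigma bonds breaking and one forming at once, the barrier should then be costly, and the forecaster guessed its height on these grounds. The forecaster thought the products should lie below the reactant. It reasoned that the transition state should therefore not be late, and it guessed a central one. For N1-N2 it expected a bond stretched past its normal length but not severed. For N2-C4 it expected a bond partly made, and it guessed that this one would be the longer of the two.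

Now I move on to the calculation.

The RGD1 data set reports no path followed from this saddle point at a DFT level; it assigned the saddle point to this reaction with a trained classifier. The saddle point and the energies are the set's: electronic energies at B3LYP-D3/TZVP in the gas phase, each side as the set optimised it, each molecule on its own. Ours, at B3LYP-D3(BJ)/def2-SVP on the set's geometries, are the bond orders (Wiberg, IAO basis) and the IAO charges.

I look at the geometry of the four-membered ring. The saddle point shows lengths of 1.57 Å for N2-C4 and 1.57 Å for C9-C4 and 1.91 Å for N1-N2 at the transition state. Next I ask what the bond orders say about the same three bonds. The calculation gives a bond order of 0.76 for N2-C4, a bond order of 0.81 for C9-C4 and a bond order of 0.59 for N1-N2. On the two breaking bonds: the bond order of N1-N2 at the transition state, 0.59, is smaller than that of C9-C4, 0.81. The fourth bond of the ring is C9-N1, and the calculation gives a bond order of 1.99 for C9-N1 at the transition state.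

How far has each bond changed at this one picture? On the forming bond: N2-C4 has made 60% of its change in bond order. On the breaking bonds: C9-C4 has made 24% of its change in bond order, and N1-N2 has made 46% of its change in bond order. On the average: the three forming and breaking bonds have made 43% of their change in bond order on average. The calculation also gives a synchronicity of 0.78 at the transition state.

Now the energies. The calculation gives a barrier above the reactant that comes to 63.0 kcal/mol. For the two sides it gives a -6.4 kcal/mol reaction energy. For the way back it gives a 69.4 kcal/mol reverse barrier above the separate products.

I go through the verdicts item by item. On the position of the saddle point: the blind forecast that the transition state would be central holds: the saddle point is central. On the breaking nitrogen-nitrogen bond: the blind forecast of 1.80 Å for N1-N2 at the transition state is 0.11 Å shorter than the calculated value and counts as a hit. On the forming bond: the forecast of 1.95 Å for N2-C4 is 0.38 Å longer than the calculated value. On the height: the blind forecast of 48.0 kcal/mol for the barrier lies 15.0 kcal/mol under the calculated value.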